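`CC(=O)N[C:8](COC/[CH:4]=[CH:2]/[CH:5]=[CH2:7])=[CH2:9]`

I have to make two bonds, C7-C9 and C4-C8, in `CC(=O)N[C:8](COC/[CH:4]=[CH:2]/[CH:5]=[CH2:7])=[CH2:9]>>CC(=O)N[C@:8]12COC[C@@H:4]1[CH:2]=[CH:5][CH2:7][CH2:9]2`. As drawn, from left to right, this step is an intramolecular Diels-Alder reaction. I start by reading the chain off the labels. C7 is a methylene end, joined by a double bond to C5. C5 is joined to C2 by a single bond, and C2 to C4 by a double bond. So C7, C5, C2 and C4 form a conjugated chain of four carbons. The other double bond is C9-C8, and C9 is again a methylene end. C8 carries the nitrogen of the acetylamino group. C8 also carries a methylene group, which leads through an oxygen and a second methylene group to C4. The tether between C8 and C4 holds three atoms: two methylene carbons and the oxygen. All atoms stay; nothing leaves.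

C7 and C9 are the two methylene ends, so C7-C9 joins end to end. C4 and C8 are the two carbons that hold the tether, so C4-C8 closes the ring with the oxygen. With both new bonds in place, the drawn double bonds have to shift. C5-C2 rises to a double bond. C7-C5 drops to a single bond, and so do C2-C4 and C9-C8. The product holds a six-membered carbon ring fused to a five-membered ring that contains the oxygen. In it, C8 keeps the nitrogen and C4 keeps its hydrogen.

Before any height, I settle the terms: unless something else is named, barriers are counted from the minimum at the reactant end of the path and given in electronic energy, in the gas phase, at B3LYP-D3(BJ)/def2-SVP. For the bonds, by bond order is meant the Wiberg bond order in the IAO basis.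

I walk the path now. The path runs in one stage. My eye stays on C7-C9 and C4-C8. 26% into the stretch of the path in which the bonds change, the electronic energy at B3LYP-D3(BJ)/def2-SVP in the gas phase stands at 17.0 kcal/mol above the minimum at the reactant end of the path; C7-C9 is 2.35 Å long (bond order 0.21), C4-C8 is 2.53 Å long (0.11).

Where does the transition state lie? The transition state lies at 43% of the stretch of the path in which the bonds change. How high does it stand? The calculation gives a 20.8 kcal/mol barrier above the minimum at the reactant end of the path, in electronic energy at B3LYP-D3(BJ)/def2-SVP in the gas phase. Right beside it stands a 25.4 kcal/mol barrier above the minimum at the reactant end of the path, in electronic energy at ωB97M-V/def2-TZVP//B3LYP-D3(BJ)/def2-SVP in the gas phase. Is that transition state early or late? At the transition state the two forming bonds stand, on average, at 37% of their change in bond order; under 40% counts as early and over 60% as late, so it is early; the per cent of the stretch measures something else, the place on the way.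

I write that down and turn back to the atoms C7, C9, C4 and C8. 73% into the stretch of the path in which the bonds change, the electronic energy at B3LYP-D3(BJ)/def2-SVP in the gas phase stands at 3.9 kcal/mol above the minimum at the reactant end of the path; C7-C9 is 1.66 Å long (bond order 0.92), C4-C8 is 2.06 Å long (0.64). The path goes on beyond the point at 73% of that stretch: the energy there is still 32.4 kcal/mol above the minimum at the product end of the path. My last entry is a reaction energy that comes to -28.5 kcal/mol between the minima at the two ends of the path, in electronic energy at B3LYP-D3(BJ)/def2-SVP in the gas phase.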